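The methoxycarbonyl member is drawn as `COC(=O)c1ccccc1-[c:9]1[n:2][n:8][n:4](C)[n:3]1>>COC(=O)c1ccccc1[C:9]#[N+:3][N-:4]C.[N:2]#[N:8]` and the phenyl member as `C[n:4]1[n:8][n:2][c:9](-c2ccccc2-c2ccccc2)[n:3]1>>C[N-:4][N+:3]#[C:9]c1ccccc1-c1ccccc1.[N:8]#[N:2]`. Each of the two reactions drawn here, read from left to right, is a loss of dinitrogen from a 2-substituted tetrazole to a nitrile imine.

Both reactions start from the same five-membered ring of one carbon and four nitrogens: C9 is joined to N2 and N3, N8 stands between N2 and N4, and N4 closes the ring to N3. A methyl group sits on N4, and C9 carries a benzene ring. Two ring bonds break, C9-N2 and N4-N8, and no bond forms between atoms that were apart. N2 and N8 leave as a pair, and C9, N3 and N4 remain as an open chain. The products draw both C9-N3 and N8-N2 as triple bonds. N3 bears a formal positive charge and N4 a formal negative charge, with the methyl group still on N4.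

The two members differ in one group on the benzene ring, at the ring carbon next to the one bonded to C9. In the methoxycarbonyl member, that group is a methoxycarbonyl group joined through its carbonyl carbon; in the phenyl member, it is a second benzene ring joined through one of its carbons. The joining atom is three bonds from C9 and is itself no reacting atom. Each reaction gives dinitrogen and a nitrile imine that keeps the substituted benzene ring on C9.

Either member's barrier starts from the reactant at its lowest located minimum; two barriers that lie 1.0 kcal/mol or less apart count as too close to call; both kinds of energy are computed on one set of geometries, optimised at B3LYP-D3(BJ)/def2-SVP, with the harmonic frequencies from there; all barriers here come from one level, B3LYP-D3(BJ)/def2-SVP, in the gas phase; a free energy here means 298.15 K and an ideal gas at 1 atm for every molecule.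

The methoxycarbonyl member's barrier stands at 43.1 kcal/mol and the phenyl member's at 41.6 kcal/mol in electronic energy; the phenyl member's is the lower by 1.5 kcal/mol.

In free energy one finds a barrier of 38.4 kcal/mol for the methoxycarbonyl member and of 36.9 kcal/mol for the phenyl member: the phenyl member has the lower barrier, by 1.5 kcal/mol.

From electronic energy to free energy the methoxycarbonyl member's barrier moves by -4.7 kcal/mol and the phenyl member's by -4.7 kcal/mol: taken as the phenyl member's barrier less the methoxycarbonyl member's, the gap is -1.5 kcal/mol before the change and after, the same to the tenth.

For the 46 pairs counted in this class, which 46 reactions make up, by size, the median move is 4.7 kcal/mol for a barrier and 0.2 kcal/mol for a gap, and eight gaps of ten move by 0.6 kcal/mol or less; 30 of the pairs have a gap that is called in electronic energy: in free energy the order is kept in 25 of these, turned round in none and too close to call in 5; this pair is among those counted.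

Should a further pair of this class come up, the gap in electronic energy carries over to free energy as it is, within 0.6 kcal/mol in eight cases of ten; against a gap's 0.2 kcal/mol, a barrier's own median move is 4.7 kcal/mol: twice as much or more; how true the harmonic treatment is lies outside these numbers.

Worked on this pair: a move of 0.0 kcal/mol, within the allowance of 0.6 kcal/mol; the order of the two holds, with the phenyl member the lower in electronic energy as in free energy.

How often such an estimate holds was counted on some computed cases of the class; for further cases it may hold less often.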